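A: On seeing `C[O:1][C:4](C)(C)[N:9](C)[OH:8]` beside `C[O:1][N:9](C)[C:4](C)(C)[OH:8]`, the forecaster thought of a swap of two oxygen substituents between two atoms that are bonded to each other. It pictured both oxygens held partly by both heavy atoms in a closed four-centre array.

B: Let me read the drawings myself. In the reactant the methoxy oxygen O1 sits on C4, and the hydroxyl oxygen O8 sits on N9. In the product O1 sits on N9 and O8 sits on C4. C4 keeps its two methyl groups and N9 keeps its methyl group on both sides.

A: Yes. N9-O1 forms and C4-O8 forms. N9-O8 breaks and C4-O1 breaks. The reacting atoms C4, O1, N9 and O8 make a ring of four atoms at the transition state. What did the forecaster make of the height?

B: The forecaster reasoned that four electrons in such a closed array could not avoid antibonding overlap, so the barrier should be very large. It thought that the two methyl groups and the neighbouring nitrogen lone pair would stabilise positive character building on C4. It also thought that the nitrogen-oxygen bond would be cheap to stretch. The forecaster concluded that the barrier should sit toward the low side of what swaps of this kind demand.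

A: And the look of the transition state?

B: The forecaster argued that each side holds one carbon-oxygen and one nitrogen-oxygen bond, so the step should be roughly thermoneutral. From that it expected a central transition state, with the partial bonds stretched to like degrees. It guessed that the carbon-oxygen partial bonds would be somewhat longer than the nitrogen-oxygen ones.

A: Then to the geometry. What does the four-membered ring look like at the saddle point?

B: The calculation gives lengths of 1.99 Å for N9-O1 and 1.99 Å for C4-O8 and 1.97 Å for N9-O8 and 1.99 Å for C4-O1 at the transition state.

A: Lengths alone say nothing of how much bonding each contact carries. What measure is used?

B: A word on terms: by bond order is meant the Wiberg bond order in the IAO basis, by charge the IAO charge, at B3LYP-D3(BJ)/def2-SVP on the data set's geometries. On that measure the calculation finds an N9-O1 bond order of 0.36 at the transition state and a C4-O8 bond order of 0.31 for the two forming bonds. For the two breaking bonds, the bond order of N9-O8 at the transition state, 0.39, is larger than that of C4-O1, 0.30.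

A: How far has each bond come?

B: For the forming pair, N9-O1 has made 37% of its change in bond order at the transition state, and C4-O8 has made 31% of its change in bond order. For the breaking pair, N9-O8 has made 62% of its change in bond order, and C4-O1 has made 70% of its change in bond order. Across the ring, on average the four forming and breaking bonds stand at 50% of their change in bond order, and the calculation gives a synchronicity of 0.79 at the transition state.

A: The forecaster spoke of positive character on the carbon. Where does the charge sit?

B: The calculation puts 0.40 e on C4 at the transition state and -0.06 e on N9. The two oxygens carry -0.64 e on O8 and -0.50 e on O1.

A: Now the energies. Under what convention are they given?

B: For everything that comes next, the level is B3LYP-D3/TZVP in the gas phase and the energies are given in electronic energy, unless something else is named; a barrier is counted from the reactant as the data set optimised it on its own. Bond orders and charges are ours, at B3LYP-D3(BJ)/def2-SVP on the geometries of the RGD1 data set; the energies are that set's own, at B3LYP-D3/TZVP; the set assigned the saddle point to this reaction with a trained classifier, and it reports no path followed from it at a DFT level.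

A: How high is the climb out of the reactant?

B: The calculation gives a barrier in electronic energy at B3LYP-D3/TZVP in the gas phase (above the reactant as the data set optimised it on its own) that comes to 66.5 kcal/mol.

A: And the balance between the two sides?

B: The calculation gives a reaction energy in electronic energy at B3LYP-D3/TZVP in the gas phase (between the molecules of the two sides, each as the data set optimised it on its own) that comes to -5.6 kcal/mol. At this level the calculation puts the step further downhill than the forecaster's guess of roughly thermoneutral. For the way back it gives a 72.0 kcal/mol reverse barrier in electronic energy at B3LYP-D3/TZVP in the gas phase (above the product as the data set optimised it on its own).

A: Then item by item. The height?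

B: On the barrier: the blind forecast of 47.0 kcal/mol for the barrier in electronic energy at B3LYP-D3/TZVP in the gas phase (above the reactant as the data set optimised it on its own) lies 19.5 kcal/mol under the calculated value.

A: The position of the transition state?

B: On that point: the blind forecast that the transition state would be central holds: this is a central transition state.

A: And the two lengths?

B: On the forming carbon-oxygen contact: the blind forecast of 1.95 Å for C4-O8 at the transition state is 0.04 Å shorter than the calculated value and counts as a hit. On the breaking nitrogen-oxygen bond: the forecast of 1.85 Å for N9-O8 is 0.12 Å shorter than the calculated value and counts as a hit.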